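How far can the median barrier of a class stand in for the barrier of one of its members? Here is a case to test that on, taken from the structures forward.

The starting material is `C[C:9](C[N:5](C)[C:4](N)=O)=[O:6]`, a urea whose nitrogen N5 carries a methyl group, the carbamoyl carbon C4 and a methylene group that leads on to the ketone carbon C9. The product is `C[C:9]1([O:6][C:4](N)=O)C[N:5]1C`. In it N5 sits in a three-membered ring with the methylene carbon and C9, and the carbamoyl group now hangs on the former ketone oxygen O6 as a carbamate. Reading the two drawings side by side gives the bonds. N5-C9 forms and closes the small ring. C4-O6 forms. N5-C4 breaks. C9-O6 drops to a single bond. The atoms N5, C9, O6 and C4 make a ring of four atoms at the transition state, so the carbamoyl group is handed from nitrogen to oxygen across that ring.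

To which class does this reaction belong, and over what is that class counted? The members of the class share this much: N5-C9 and C4-O6 form, N5-C4 breaks, and C9-O6 changes its bond order, from one reactant molecule, in the RGD1 data set, computed anew at B3LYP-D3(BJ)/def2-SVP. Nothing else is shared by rule. The numbers of the class are counted over the 33 reactions of this class from the RGD1 data set that we have computed anew, each with a path of our own that joins its two ends.

Before leaning on such a card, a bench chemist asks how close it comes for its own members. On the energies a word is due: what follows is electronic energy at ωB97M-V/def2-TZVP on geometries from B3LYP-D3(BJ)/def2-SVP in the gas phase wherever nothing else is named, with each barrier counted from the minimum at the reactant end of the path. The test of the card gives a mean absolute error of 6.2 kcal/mol for the card's own estimate of the barrier in electronic energy (the median of the other members), each member left out in turn. As a count, for 15% of the members the left-out estimate lies within two kcal/mol of the calculated barrier.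

Now the anchor itself. The card has a median barrier of the class of 67.8 kcal/mol in electronic energy above the minimum at the reactant end of the path. Toward the easy end of the spread stands a 10th-percentile barrier of the class of 59.5 kcal/mol.

What does the card say for the urea at hand? In the outcome, the class card's estimate of 68.2 kcal/mol for the barrier in electronic energy above the minimum at the reactant end of the path at ωB97M-V/def2-TZVP//B3LYP-D3(BJ)/def2-SVP in the gas phase, made without this reaction, came out 6.9 kcal/mol too high. The calculation on this reaction itself finds a barrier of 61.3 kcal/mol in electronic energy above the minimum at the reactant end of the path at ωB97M-V/def2-TZVP//B3LYP-D3(BJ)/def2-SVP in the gas phase. Across the step it gives a reaction energy of 21.3 kcal/mol in electronic energy between the minima at the two ends of the path at ωB97M-V/def2-TZVP//B3LYP-D3(BJ)/def2-SVP in the gas phase.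

How do the lengths of the three bonds at the saddle point come out? For the class, the card has a median N5-C9 length of 1.49 Å at the transition states of the class, along with a 10th-percentile C4-O6 length of 1.60 Å and a 10th-percentile N5-C4 length of 1.60 Å. The optimised saddle point of this reaction shows 1.52 Å for N5-C9 and 1.83 Å for C4-O6 and 1.66 Å for N5-C4 at the transition state. For the ring-closing bond, the class card's estimate of 1.49 Å for N5-C9 at the transition state, made without this reaction, came out 0.03 Å too short. For the new bond to oxygen, the class card's estimate of 1.81 Å for C4-O6 at the transition state, made without this reaction, came out 0.02 Å too short. For the bond that is given up, the class card's estimate of 1.73 Å for N5-C4 at the transition state, made without this reaction, came out 0.07 Å too long.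

Which of the three bonds has come furthest at that point? For the wording, by bond order is meant the Wiberg bond order in the IAO basis, at B3LYP-D3(BJ)/def2-SVP. On that scale, N5-C9 is further along than C4-O6 at the transition state, and at the transition state, N5-C4 is less advanced than N5-C9. For the two bonds at C4, at the transition state, N5-C4 and C4-O6 are about equally far along. Along the path as a whole, the saddle point is central.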